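In `C[C@@H:3]1[CH:5]=[C:8](c2ccccc2Cl)[CH2:7][N:6]=[N:4]1>>C/[CH:3]=[CH:5]\[C:8](c1ccccc1Cl)=[CH2:7].[N:6]#[N:4]`, the bonds that must be broken are C3-N4 and C7-N6, and no bond has to be made between atoms that are not yet joined. The reactant is a six-membered ring of four carbons and two adjacent nitrogens, with one carbon-carbon double bond and one nitrogen-nitrogen double bond. N4 is bonded to C3, a stereocentre carrying a methyl group and a hydrogen. N6 is bonded to C7, a methylene carbon. C3 is joined to C5, which bears a hydrogen, and C5 is double-bonded to C8. C8 is joined to C7 and carries a phenyl ring with a chlorine on the carbon beside the point of attachment. The ring opens and N6 and N4 leave as dinitrogen, in which N6-N4 rises to a triple bond. The carbons form an open chain of four: C3-C5 rises to a double bond, C8-C7 rises to a double bond, and C5-C8 drops to a single bond, with C7 now a terminal methylene end.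

As drawn, this reaction is a retro-Diels-Alder loss of dinitrogen from a 3,6-dihydropyridazine to a diene; a card (a summary in numbers, counted over reactions of one class) of that class is counted over 48 such reactions that we have computed ourselves; these reactions all start from a 3,6-dihydropyridazine with groups beside nitrogen and on the double bond; for each the path counted is the one that forms the new stereogenic double bond in the (Z) form. The level is ωB97M-V/def2-TZVP//B3LYP-D3(BJ)/def2-SVP in the gas phase, the energies are electronic, and a barrier counts from the minimum at the reactant end of the path. On the card the middle eight tenths of the barriers run from 11.0 kcal/mol to 16.7 kcal/mol, around a median of 14.0 kcal/mol. On its own members, one left out at a time, the card's estimate errs by 2.1 kcal/mol on the mean and stays within two kcal/mol for 40% of them. Left out in its turn, this reaction is given 14.0 kcal/mol. For this reaction the calculation gives a barrier of 16.3 kcal/mol. This reaction's barrier falls inside the span of eight of ten of the card's barriers. The estimate stands 2.3 kcal/mol too low, which is about as large as the 2.1 kcal/mol that the card errs by on the mean. The card tells the two breaking bonds by their length: in each of its reactions the shorter one and the longer one; at the saddle point, the shorter breaking bond (C7-N6 here) measures 1.71 Å to 1.84 Å in eight of ten of the card's reactions, 1.80 Å by the card's estimate and 1.83 Å in the calculation; the longer breaking bond (C3-N4 here) measures 1.85 Å to 1.97 Å in eight of ten of the card's reactions, 1.88 Å by the card's estimate and 1.88 Å in the calculation.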